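In which ring of atoms do the bonds change? At the saddle point of `CC[C:8](=[CH2:9])[CH:5]=[O:4].C1C[CH:6]=[CH:7]O1>>CC[C:8]1=[CH:5][O:4][C@@H:6]2CCO[C@@H:7]2[CH2:9]1`, the six reacting atoms O4, C5, C8, C9, C7 and C6 form that ring, and its shape is endo.

As drawn, from left to right, this step is a hetero-Diels-Alder reaction of a heterodiene with an alkene.

What are the two molecules? The heterodiene `[CH2:9]=[C:8]([CH:5]=[O:4])CC` is an aldehyde: C5 bears one hydrogen, is double-bonded to O4 and is joined to C8. C8 bears an ethyl group and is double-bonded to the methylene end C9. The alkene `[CH:6]1=[CH:7]OCC1` is a five-membered ring with one oxygen. Its double bond joins C7, which bears the ring oxygen and one hydrogen, to C6, which bears a ring methylene group and one hydrogen.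

Which bonds are new? C9-C7 forms, and O4-C6 forms.

Which drawn bonds change their order? C5-O4 drops to a single bond, C9-C8 drops to a single bond and C7-C6 drops to a single bond. C8-C5 rises to a double bond.

What does the product hold? In `CC[C:8]1=[CH:5][O:4][C@@H:6]2CCO[C@@H:7]2[CH2:9]1`, a new six-membered ring containing O4 shares the atoms C6 and C7 with the five-membered ring.

The two barriers told here count from the separated molecules; in this class two molecules meet at the saddle point; all at B3LYP-D3(BJ)/def2-SVP in the gas phase, the geometries and harmonic frequencies too. To the electronic barrier is added the change in zero-point energy, the energy that a molecule's vibrations keep even at absolute zero. This step's barrier: 21.2 kcal/mol in electronic energy, 22.5 kcal/mol with zero-point energy; the correction is +1.3 kcal/mol. Over 153 counted steps of the class: a median correction of +1.7 kcal/mol, +1.4 kcal/mol to +2.0 kcal/mol for four in five; this step's correction lies under that range. On a further step of the class add 1.7 kcal/mol to the electronic barrier and keep a margin of 0.3 kcal/mol: that held in at least four of five counted steps. For this step the sum is 22.9 kcal/mol, the computed barrier 22.5 kcal/mol: a gap of 0.4 kcal/mol, outside the margin. B3LYP-D3(BJ)/def2-SVP puts this step's electronic barrier too low: on the same geometries ωB97M-V/def2-TZVP gives 28.9 kcal/mol.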